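`C[C:10]([CH3:9])=[CH:4][N-:2][N+:6]#[C:5]C(F)F`

How far apart do the two calculated barriers of this step lie, and what do I allow for on a next step of its class?

The bond to be made is H9-C5 and the bond to be broken is H9-C9, in the reaction `C[C:10]([CH3:9])=[CH:4][N-:2][N+:6]#[C:5]C(F)F>>C[C:10](=[CH2:9])/[CH:4]=[N:2]\[N:6]=[CH:5]\C(F)F`.

The step drawn here, read from left to right, is a [1,6] shift of hydrogen from a methyl group, cis to the dipole on the far carbon of the vinyl group, to the nitrile carbon of an N-vinyl nitrile imine, giving an azine.

This shift is one of two rival steps of this nitrile imine, and this calculation does not show it to beat the other, ring closure to a 4H-pyrazole.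

The reactant is neutral overall and carries two formal charges: N2 bears the negative one and N6 the positive one. N6 is joined to C5 by a triple bond, and C5 carries a difluoromethyl group. On its other side N2 is bonded to C4, a carbon with one hydrogen, and C4 is double-bonded to C10. C10 carries two methyl groups; one of them is C9, the carbon that gives up H9.

The product is the azine `[CH2:9]=[C:10](C)/[CH:4]=[N:2]\[N:6]=[CH:5]\C(F)F`, and it has no formal charges. C9-C10 rises to a double bond, which makes C9 a methylene end. C4-N2 rises to a double bond, and C10-C4 drops to a single bond. The triple bond at C5 is drawn as a carbon-nitrogen double bond, and C5 bears the former H9 beside its difluoromethyl group.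

The geometries come from B3LYP-D3(BJ)/def2-SVP; the barriers, electronic energies in the gas phase, count from the reactant at its lowest located minimum.

The barrier of this step: 28.2 kcal/mol at M06-2X/def2-TZVP; 26.6 kcal/mol at ωB97M-V/def2-TZVP; the move, -1.6 kcal/mol.

The moves of 99 steps computed alike in its class have the median -1.9 kcal/mol; eight of ten are found in the span from -3.8 kcal/mol to -1.4 kcal/mol: this step lies inside that span.

Take the barrier at M06-2X/def2-TZVP of a next step computed alike and add the median of its class; the barrier at ωB97M-V/def2-TZVP should lie within 1.9 kcal/mol of that: eight of ten or more of the steps counted came within the allowance.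

With nothing added this step's barriers at M06-2X/def2-TZVP and at ωB97M-V/def2-TZVP lie 1.6 kcal/mol apart; once the median is added the distance is 0.3 kcal/mol (the sum: 26.3 kcal/mol): within the allowance.

The 99 steps counted include this step.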